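The forecaster thought first of a hydrogen hopping between neighbours. Look at the drawing with me: `COC1C[N:7](C)[CH2:6]1>>CO[C@@H]1C[NH+:7](C)[CH-:6]1`. The reactant `COC1C[N:7](C)[CH2:6]1` is a four-membered ring holding one nitrogen. N7 carries a methyl group and is bonded directly to C6. H6 sits on C6. In the step, C6-H6 breaks and N7-H6 forms, and nothing else in the drawing changes. The product `CO[C@H]1[CH-:6][NH+:7](C)C1` is drawn with a positive formal charge on N7 and a negative one on C6. The reacting atoms C6, H6 and N7 make a ring of three atoms at the transition state.

What would you guess from that alone? The forecaster reasoned that separated charges with no surroundings to steady them should place the product high above the neutral amine. It reasoned that the methoxy group on the neighbouring ring carbon would do little for the carbanion, and that the methyl group on nitrogen would help the positive pole only slightly. The forecaster pictured the three-atom arrangement as costly, since the hydrogen would have to cross a short edge with poor overlap to both centres. The forecaster concluded that the transition state should look like the product, so that the hydrogen would stand closer to nitrogen than to carbon. For the barrier, it expected the cost of reaching the product plus a moderate margin, since the return to the amine should have a barrier of its own.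

Now to the calculation, geometry first. Where does the hydrogen start? The calculation gives C6-H6 measuring 1.10 Å at the reactant end of the path. At the saddle point it gives N7-H6 at 1.14 Å and C6-H6 at 1.42 Å at the transition state. And where does it settle? The calculation gives N7-H6 measuring 1.02 Å at the product end of the path. As for the course of the path, along the path the bonds change in one stage.

How far have the bonds changed at the top? A convention is needed here: the charges are IAO charges and the bond orders are of Wiberg's kind, in the IAO basis, at B3LYP-D3(BJ)/def2-SVP. By that count, the two forming and breaking bonds have made 62% of their change in bond order on average at the transition state. The carbon atom in the calculation carries -0.16 e on C6 at the reactant end of the path and then -0.41 e on C6 at the transition state.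

How high is the climb? One more convention: unless something else is named, an energy here is an electronic energy at ωB97M-V/def2-TZVP on geometries from B3LYP-D3(BJ)/def2-SVP in the gas phase, and a barrier is counted from the minimum at the reactant end of the path. According to the calculation, the same saddle point gives a barrier in electronic energy above the minimum at the reactant end of the path in the gas phase of 76.3 kcal/mol at B3LYP-D3(BJ)/def2-SVP, 76.0 kcal/mol at M06-2X/def2-TZVP and 75.1 kcal/mol at ωB97M-V/def2-TZVP. For the whole step the calculation gives a reaction energy of 51.4 kcal/mol in electronic energy between the minima at the two ends of the path at ωB97M-V/def2-TZVP//B3LYP-D3(BJ)/def2-SVP in the gas phase.

Now take the guesses one at a time. On the breaking bond, the blind forecast of 1.42 Å for C6-H6 at the transition state came out exactly right, which counts as a hit. On the forming bond, the forecast of 1.28 Å for N7-H6 came out 0.14 Å too long, which counts as a hit. On the character of the saddle point, the blind forecast that the transition state would be late holds: this is a late transition state. On the height, the blind forecast of 58.0 kcal/mol for the barrier in electronic energy above the minimum at the reactant end of the path at ωB97M-V/def2-TZVP//B3LYP-D3(BJ)/def2-SVP in the gas phase came out 17.1 kcal/mol too low.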